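What sits on the reacting atoms in `c1ccc([C:6]#[N+:5][S-:9])cc1.C[C:8](CC#N)=[CH2:3]>>C[C@:8]1(CC#N)[C:6](c2ccccc2)=[N:5][S:9][CH2:3]1`? C6 carries a phenyl group and a link to N5, and N5 carries S9, the atom with the formal negative charge. C8 carries a methyl group and a cyanomethyl group. C3 is a methylene end, doubly bonded to C8. What must change can be read off too: C6-C8 forms, S9-C3 forms, C8-C3 drops to a single bond, and C6-N5 is drawn triple on the left and double on the right. The product holds a five-membered ring of C3, S9, N5, C6 and C8. As drawn, from left to right, this step is a 1,3-dipolar cycloaddition of a nitrile sulfide to an alkene.

How high is the barrier of this step? A sceptic asks at once what that question leaves open. Which kind of energy is meant? Counted from where? At which level of theory? Does the number stay put when one of these is changed?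

An answer needs its terms named. Here the level is ωB97M-V/def2-TZVP//B3LYP-D3(BJ)/def2-SVP in the gas phase, energies are told in electronic energy and a barrier is measured from the separated molecules, save where something else is named. On those terms the calculation gives a barrier of 11.4 kcal/mol at ωB97M-V/def2-TZVP//B3LYP-D3(BJ)/def2-SVP in the gas phase, in electronic energy, above the separated molecules.

What does zero-point energy do to that value? The answer is a barrier of 12.3 kcal/mol at ωB97M-V/def2-TZVP//B3LYP-D3(BJ)/def2-SVP in the gas phase, in electronic energy with zero-point energy, above the separated molecules. Set against the geometry's own level, the barrier, counted from the separated molecules, moves by 0.9 kcal/mol when electronic energy with zero-point energy takes the place of electronic energy at B3LYP-D3(BJ)/def2-SVP in the gas phase: the two values count as about the same. Enthalpy comes next, with a barrier of 11.8 kcal/mol at ωB97M-V/def2-TZVP//B3LYP-D3(BJ)/def2-SVP in the gas phase, in enthalpy, above the separated molecules.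

What remains is free energy, and here a standard state has to be named as well. The harmonic treatment yields a barrier of 25.2 kcal/mol at ωB97M-V/def2-TZVP//B3LYP-D3(BJ)/def2-SVP in the gas phase, in free energy (harmonic, 1 atm), above the separated molecules. At the molar standard state the harmonic value is a barrier of 23.3 kcal/mol at ωB97M-V/def2-TZVP//B3LYP-D3(BJ)/def2-SVP in the gas phase, in free energy (harmonic, 1 M), above the separated molecules. The barrier, counted from the separated molecules, rises by 13.8 kcal/mol when free energy (harmonic, 1 atm) takes the place of electronic energy at B3LYP-D3(BJ)/def2-SVP in the gas phase.

Can the soft vibrations be trusted as harmonic? The treatment of low modes after Grimme gives each vibration an entropy between that of a harmonic oscillator and that of a free rotor, the closer to the rotor the softer the vibration, while zero-point energy and enthalpy stay harmonic. Treated that way, the low modes bring a barrier of 26.0 kcal/mol at ωB97M-V/def2-TZVP//B3LYP-D3(BJ)/def2-SVP in the gas phase, in free energy (low modes after Grimme, 1 atm), above the separated molecules. At the molar standard state, the same treatment yields a barrier of 24.1 kcal/mol at ωB97M-V/def2-TZVP//B3LYP-D3(BJ)/def2-SVP in the gas phase, in free energy (low modes after Grimme, 1 M), above the separated molecules.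

Does the number depend on the method, with the structures left alone? With the saddle point and the minima on both sides kept as optimised at B3LYP-D3(BJ)/def2-SVP, the barrier in electronic energy above the separated molecules in the gas phase comes to 7.2 kcal/mol at B3LYP-D3(BJ)/def2-SVP, 10.2 kcal/mol at B3LYP-D3(BJ)/def2-TZVP, 6.4 kcal/mol at PBE0-D3(BJ)/def2-SVP and 11.4 kcal/mol at ωB97M-V/def2-TZVP. Taking the geometry's own level as the reference, from B3LYP-D3(BJ)/def2-SVP to B3LYP-D3(BJ)/def2-TZVP//B3LYP-D3(BJ)/def2-SVP the barrier, counted from the separated molecules, rises by 3.0 kcal/mol; both barriers are in electronic energy in the gas phase. Keeping the basis set and swapping the functional, from B3LYP-D3(BJ)/def2-SVP to PBE0-D3(BJ)/def2-SVP//B3LYP-D3(BJ)/def2-SVP the barrier, counted from the separated molecules, moves by 0.8 kcal/mol: the two values count as about the same; both barriers are in electronic energy in the gas phase.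

Where does the step lead? The geometry's own level gives a reaction energy of -29.3 kcal/mol at B3LYP-D3(BJ)/def2-SVP in the gas phase, in electronic energy, between the minima at the two ends of the path. The step has a reaction energy of -40.1 kcal/mol at ωB97M-V/def2-TZVP//B3LYP-D3(BJ)/def2-SVP in the gas phase, in electronic energy, between the minima at the two ends of the path.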